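`O=C(C(Nc1c([c:1]c(cc1)Cl)OC[CH:8]=[CH2:3])=O)NNC(c1ccncc1)=O`

One bond has to be made, C8-C1, and C3-C8 drops to a single bond in `O=C(C(Nc1c([c:1]c(cc1)Cl)OC[CH:8]=[CH2:3])=O)NNC(c1ccncc1)=O>>C(C(NNC(c1ccncc1)=O)=O)(=O)Nc1ccc([c:1]2c1OC[C@H:8]2[CH2:3])Cl`. The drawn reaction marks no bond as broken. What sits on the reacting atoms? In the reactant, C1 is a ring carbon with an open valence, flanked by the carbon bearing chlorine and the carbon bearing the oxygen of the allyl group. That oxygen is joined through a methylene group to C8, and C8 carries the terminal carbon C3 by a double bond. In the product, C1 and C8 belong to a new ring that also holds that oxygen and that methylene group, and C3 has become a methylene end with the open valence. The step is a closure of a five-membered ring by an aryl radical onto an allyl group.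

Two things need to be known before any height means much. How far apart are C1 and C8 at the saddle point, and how much has C3-C8 changed there? The computation returns C8-C1 at 2.35 Å at the saddle point, beside C3-C8 of length 1.34 Å at the transition state. Each value needs a yardstick. The neighbouring structures supply a C3-C8 distance of 1.32 Å at the reactant end of the path and a C3-C8 distance of 1.48 Å at the path's product end. The new bond, for its part, shows C8-C1 at 1.52 Å at the product end of the path.

What does reaching that structure cost, and where does the step finish? One convention comes first: numbers mean gas-phase electronic energy, measured from the minimum on the reactant side. Behind the energies and structures stands a neural network potential named OrbMol v2. The climb comes out as a 1.8 kcal/mol barrier. The balance of the step is a -34.8 kcal/mol reaction energy between the path's two minima. The barrier is that of one initial conformer. The potential imitates ωB97M-V/def2-TZVPD.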